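`[CH:9]#[CH:3].c1ccc2c(c1)O[B:4]([Cl:7])O2`

Start with what sits on the atoms that react. The alkyne here is acetylene itself, the plainest one there is: C9 and C3 each bear one hydrogen and are joined by a triple bond, and neither end carries a substituent. The two ends look the same as drawn, and only the labels tell them apart. The other molecule is a chloroborane. Its boron, B4, has three neighbours: the chlorine Cl7 and two oxygens. Those two oxygens belong to a catechol unit, and each of them is also bonded to a carbon of a benzene ring. The ring that contains the boron has five members, two of them oxygens, and it is fused to the benzene ring. Neither molecule carries a formal charge. So the boron that reacts has two oxygens and a chlorine on it, and the carbons it meets have a hydrogen apiece.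

The step as drawn is `[CH:9]#[CH:3].c1ccc2c(c1)O[B:4]([Cl:7])O2>>c1ccc2c(c1)O[B:4](/[CH:9]=[CH:3]\[Cl:7])O2`.

As drawn, from left to right, this step is a haloboration of an alkyne, boron and the halogen adding to one side over four centres.

Now follow the labels across the arrow. C9 ends up on boron, so the C9-B4 bond forms. C3 picks up the chlorine, so the C3-Cl7 bond forms. The B4-Cl7 bond breaks, which moves the chlorine from boron to carbon. That makes two bonds formed and one broken. C9-C3 is drawn triple in the alkyne and double in the product. In the product, C9 bears boron and one hydrogen, and C3 bears chlorine and one hydrogen. The chlorine and the boron stand on the same side of that double bond as drawn, with the two hydrogens on the other side. The boron again has three neighbours: the two oxygens, and now C9 where Cl7 used to be. What I get in the flask, going by the drawing, is a chlorinated vinyl group on a catechol boron. The catechol unit appears unchanged on both sides of the arrow. The four atoms at the reacting centre are C9, C3, B4 and Cl7, and every other atom keeps its neighbours.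

Counted from the complex of the two partners, the energies are electronic, at B3LYP-D3(BJ)/def2-SVP in the gas phase; how far a bond has come is measured by the share made of its change in Wiberg bond order from end to end of the path. This step's barrier is 31.4 kcal/mol and its reaction energy -19.7 kcal/mol. The saddle point in numbers: C9-B4 1.71 Å (bond order 0.64), C3-Cl7 2.38 Å (bond order 0.34) and B4-Cl7 1.96 Å (bond order 0.75). 44%: so far, on the mean, the three forming and breaking bonds have come at the saddle point; over 35 steps of the class, computed alike, the median is 41%, and the middle eight tenths run from 36% to 46%: this step lies inside that span. These steps split at their median reaction energy, -12.2 kcal/mol: the more downhill half has its saddle points at a median of 40%, the other half at 43%: in this class the bonds have come less far at the saddle points of the more downhill steps; this step is of the more downhill half. Beside two other classes computed alike, from the most downhill on, each with its median reaction energy and the median of how far the bonds have come at its saddle points: 76 steps of the kind a diimide reduction of an alkyne: -89.2 kcal/mol, 16%; this step's own class, 35 steps: -12.2 kcal/mol, 41%; 117 steps of the kind a four-centre beta-elimination of a 2-substituted ethylsilane: -7.2 kcal/mol, 54%. On a next step of this step's class allow for 5 points to either side of the class's median: eight of ten or more of its steps lie within that; less far the more downhill that next step is.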